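`[H]/[O+:2]=[C-:1]/[C:8](=C)[C:6](=O)O`

Two bonds carry this rearrangement: C6-C1 forms and C6-C8 breaks. Here is the whole change with its labels: `[H]/[O+:2]=[C-:1]/[C:8](=C)[C:6](=O)O>>C=[C:8]=[C:1]([OH:2])[C:6](=O)O`.

Look at the starting material, `[H]/[O+:2]=[C-:1]/[C:8](=C)[C:6](=O)O`. C8 holds three carbon neighbours: the terminal methylene carbon by a double bond, the carboxylic acid carbon C6, and C1. C1 is drawn with a negative formal charge and is double bonded to O2, which bears a hydrogen and a positive formal charge. In the product, `C=[C:8]=[C:1]([OH:2])[C:6](=O)O`, the acid group sits on C1, and O2 is an ordinary hydroxyl group on the same carbon. C8 has become the middle carbon of an allene, double bonded to the methylene carbon on one side and to C1 on the other. As drawn, C1-O2 drops to a single bond and C1-C8 rises to a double bond.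

So the acid group shifts from one carbon to its direct neighbour. C6, C8 and C1 are the reacting atoms, and at the transition state they form a ring of three atoms.

What is open? How high is the barrier for moving a whole acid group across? Where on the path does the transition state lie? How do the distances from C6 to its old and new partner stand at the points along the way? Does the shift go through in one go, or is there a stop?

Some conventions are needed for the numbers: by bond order is meant the Wiberg bond order in the IAO basis, by charge the IAO charge. For the energies, the level is B3LYP-D3(BJ)/def2-SVP in the gas phase and the energies are given in electronic energy, unless something else is named; a barrier is counted from the minimum at the reactant end of the path.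

Start at the reactant end and look at where C6 stands relative to both carbons: at 2% of the stretch of the path in which the bonds change the electronic energy at B3LYP-D3(BJ)/def2-SVP in the gas phase is 14.4 kcal/mol above the minimum at the reactant end of the path, with C6-C1 at 2.25 Å (bond order 0.05), C6-C8 at 1.52 Å (0.89).

Next, the top of the path. The calculation gives a 31.4 kcal/mol barrier in electronic energy above the minimum at the reactant end of the path at B3LYP-D3(BJ)/def2-SVP in the gas phase. A single-point check on the same geometry gives a 33.8 kcal/mol barrier in electronic energy above the minimum at the reactant end of the path at ωB97M-V/def2-TZVP//B3LYP-D3(BJ)/def2-SVP in the gas phase. As for its place, the transition state comes at 44% of the stretch of the path in which the bonds change, and judged by how far the bond changes have come, the transition state is central.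

How do the two bonds to C6 trade places? The calculation finds that C6-C1 is half changed at 46% of the stretch of the path in which the bonds change, and that C6-C8 is half changed at 50% of that stretch. On the question of a stop on the way, the path runs in one stage.

Now go past the top and look again at the same two distances, with the acid carbon on the product side of the ring: at 76% of the stretch of the path in which the bonds change the electronic energy at B3LYP-D3(BJ)/def2-SVP in the gas phase is 10.7 kcal/mol above the minimum at the reactant end of the path, with C6-C1 at 1.57 Å (bond order 0.87), C6-C8 at 1.98 Å (0.18).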